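In `[CH2:9]=[CH:6][CH2:11][O:10][c:12]1[cH:4][cH:1][cH:7][cH:3][c:5]1N(C)C` the ring carbon C12 carries the allyloxy group through O10, and its neighbour C5 carries a dimethylamino group. The allyl chain runs from O10 over C11 and C6 to the terminal methylene C9. In the step to `[CH2:11]=[CH:6][CH2:9][C@@:5]1(N(C)C)[CH:3]=[CH:7][CH:1]=[CH:4][C:12]1=[O:10]`, C5-C9 forms and O10-C11 breaks. C12-O10 rises to a double bond, C11-C6 rises to a double bond, and C6-C9 drops to a single bond. C5 ends with four single bonds, to nitrogen, to C9, to C12 and to C3, and it bears no hydrogen. The saddle point treated is the boat one.

The forecaster reasoned that the ring would have to give up its cyclic conjugation while the new bond was only partly made. It reasoned that the boat shape should add a further cost through eclipsing and poorer overlap. The amino group was mistakenly expected to make C5 more nucleophilic toward the allyl end (such a donor activates the ortho and para carbons rather than the one that bears it), but it was also expected to weigh on the quaternary centre and to lose its conjugation with the ring. For the reaction energy the forecaster argued that the exchanged bonds and the new carbonyl would roughly cancel the lost ring stabilisation. It thought that a contact between the nitrogen lone pair and the carbonyl should tip the balance.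

A convention comes before any energy: barriers are counted from the reactant at its lowest located minimum; unless something else is named they are given in electronic energy, in the gas phase, at ωB97M-V/def2-TZVP//B3LYP-D3(BJ)/def2-SVP. For the boat saddle point the calculation finds a 43.9 kcal/mol barrier in electronic energy above the reactant at its lowest located minimum at ωB97M-V/def2-TZVP//B3LYP-D3(BJ)/def2-SVP in the gas phase. The blind forecast of 37.0 kcal/mol for the barrier in electronic energy above the reactant at its lowest located minimum at ωB97M-V/def2-TZVP//B3LYP-D3(BJ)/def2-SVP in the gas phase lies 6.9 kcal/mol under the calculated value. On the energy of the step as a whole, the blind forecast of -2.0 kcal/mol for the reaction energy in electronic energy between the separate, relaxed molecules of the two sides at ωB97M-V/def2-TZVP//B3LYP-D3(BJ)/def2-SVP in the gas phase lies 14.0 kcal/mol under the calculated value.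

The same saddle point can be quoted in other kinds of energy. With vibrations at their ground level, going from electronic energy to electronic energy with zero-point energy at B3LYP-D3(BJ)/def2-SVP in the gas phase lowers the barrier, counted from the reactant at its lowest located minimum, by 2.3 kcal/mol. Next comes the thermal step: going from electronic energy to enthalpy at B3LYP-D3(BJ)/def2-SVP in the gas phase lowers the barrier, counted from the reactant at its lowest located minimum, by 2.3 kcal/mol. The free-energy count yields a 42.6 kcal/mol barrier in free energy (harmonic, 1 atm) above the reactant at its lowest located minimum at ωB97M-V/def2-TZVP//B3LYP-D3(BJ)/def2-SVP in the gas phase. With the low modes treated differently, the result is a 42.0 kcal/mol barrier in free energy (low modes after Grimme, 1 atm) above the reactant at its lowest located minimum at ωB97M-V/def2-TZVP//B3LYP-D3(BJ)/def2-SVP in the gas phase. The standard state of a free energy for dissolved species is a fixed concentration of one mole per litre in place of a fixed gas pressure. In that state the climb is a 42.6 kcal/mol barrier in free energy (harmonic, 1 M) above the reactant at its lowest located minimum at ωB97M-V/def2-TZVP//B3LYP-D3(BJ)/def2-SVP in the gas phase.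

The level can be varied too: on the geometries optimised at B3LYP-D3(BJ)/def2-SVP, the saddle point's and those of the minima on both sides, the barrier in electronic energy above the reactant at its lowest located minimum in the gas phase comes to 35.0 kcal/mol at B3LYP-D3(BJ)/def2-SVP, 34.7 kcal/mol at B3LYP-D3(BJ)/6-31G(d), 39.2 kcal/mol at PBE0-D3(BJ)/def2-SVP, 44.7 kcal/mol at ωB97X-D/def2-SVP and 43.9 kcal/mol at ωB97M-V/def2-TZVP. For the basis set, set against B3LYP-D3(BJ)/def2-SVP, B3LYP-D3(BJ)/6-31G(d)//B3LYP-D3(BJ)/def2-SVP moves the barrier, counted from the reactant at its lowest located minimum, by 0.3 kcal/mol, which counts as about the same, both in electronic energy in the gas phase. For another hybrid functional, set against B3LYP-D3(BJ)/def2-SVP, PBE0-D3(BJ)/def2-SVP//B3LYP-D3(BJ)/def2-SVP raises the barrier, counted from the reactant at its lowest located minimum, by 4.2 kcal/mol, both in electronic energy in the gas phase. For the range-separated one, set against B3LYP-D3(BJ)/def2-SVP, ωB97X-D/def2-SVP//B3LYP-D3(BJ)/def2-SVP raises the barrier, counted from the reactant at its lowest located minimum, by 9.7 kcal/mol, both in electronic energy in the gas phase. The medium comes at the end: going from the gas phase to the SMD (solvation model based on density) continuum model of toluene at B3LYP-D3(BJ)/def2-SVP, in electronic energy, moves the barrier, counted from the reactant at its lowest located minimum, by 0.5 kcal/mol, which counts as about the same. For the polar medium, going from the gas phase to the SMD (solvation model based on density) continuum model of acetonitrile at B3LYP-D3(BJ)/def2-SVP, in electronic energy, lowers the barrier, counted from the reactant at its lowest located minimum, by 1.4 kcal/mol.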